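Two bonds have to form between the diazo ketone `CC(=O)[C:6](C)=[N+:9]=[N-:3]` and the alkyne `c1coc([C:7]#[CH:2])n1`: one from C6, the carbon that carries the acetyl and methyl groups, and one from the end nitrogen N3, each to a carbon of the triple bond. No bond breaks in the drawing. C6-N9 drops to a single bond, and C7-C2, triple in the alkyne, stands double in the product ring. The atom N9 stays joined to C6 and to N3.

Which carbon of the triple bond goes to which end? C7 carries the oxazole ring and C2 carries a hydrogen, so two pairings can be drawn. In `CC(=O)[C:6](C)=[N+:9]=[N-:3].c1coc([C:7]#[CH:2])n1>>CC(=O)[C@@:6]1(C)[N:9]=[N:3][CH:2]=[C:7]1c1ncco1`, C6-C7 and N3-C2 are the new bonds: this is the substituted carbon at carbon path, and it ends in `CC(=O)[C@@:6]1(C)[N:9]=[N:3][CH:2]=[C:7]1c1ncco1`, with the oxazole-bearing C7 joined directly to C6. In `CC(=O)[C:6](C)=[N+:9]=[N-:3].c1coc([C:7]#[CH:2])n1>>CC(=O)[C@@:6]1(C)[N:9]=[N:3][C:7](c2ncco2)=[CH:2]1`, C6-C2 and N3-C7 are the new bonds: this is the substituted carbon at nitrogen path, and it ends in `CC(=O)[C@:6]1(C)[CH:2]=[C:7](c2ncco2)[N:3]=[N:9]1`, with C7 joined to N3. Each product holds a ring of five atoms: C6, N9, N3, C2 and C7.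

To track the new bonds along a path, a measure of bonding is needed, and here the bond orders are of Wiberg's kind, in the IAO basis, at B3LYP-D3(BJ)/def2-SVP. How far have the new bonds of the substituted carbon at carbon path come at its saddle point? Its reacting atoms form a ring of five atoms, and the carbonyl group on C6 is s-trans. The optimised structure has lengths of 2.32 Å for C6-C7 and 2.11 Å for N3-C2 at the transition state of the substituted carbon at carbon path. In bond order, C6-C7 stands at 26% of its change in bond order, and N3-C2 stands at 31% of its change in bond order.

The same question goes to the substituted carbon at nitrogen path, where C6 bonds to C2 and N3 to C7. Here too the reacting atoms form a ring of five atoms, with the carbonyl group on C6 s-trans. The calculation has lengths of 2.16 Å for C6-C2 and 2.35 Å for N3-C7 at the transition state of the substituted carbon at nitrogen path. In bond order, C6-C2 stands at 33% of its change in bond order, and N3-C7 stands at 22% of its change in bond order.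

Where on each path does the transition state fall? The transition state is early in both paths.

How high do the two saddle points stand? What follows is electronic energy at ωB97M-V/def2-TZVP on geometries from B3LYP-D3(BJ)/def2-SVP in the gas phase, with each barrier counted from the separated molecules, wherever nothing else is named. Each path has its barrier, and the barrier in electronic energy above the separated molecules at ωB97M-V/def2-TZVP//B3LYP-D3(BJ)/def2-SVP in the gas phase on the substituted carbon at nitrogen path, 14.4 kcal/mol, and that on the substituted carbon at carbon path, 14.4 kcal/mol, are about the same. Is there any gap between the two? The barrier in electronic energy above the separated molecules at ωB97M-V/def2-TZVP//B3LYP-D3(BJ)/def2-SVP in the gas phase of the substituted carbon at carbon path and that of the substituted carbon at nitrogen path lie 0.0 kcal/mol apart, which counts as about the same. For the fork as a whole, the substituted carbon at carbon path and the substituted carbon at nitrogen path lie too close to name a winner.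

What of the two products? The two rings differ in where C7 stands, beside C6 or beside N3. Between these two products, the reaction energy in electronic energy between the separate, relaxed molecules of the two sides at ωB97M-V/def2-TZVP//B3LYP-D3(BJ)/def2-SVP in the gas phase on the substituted carbon at carbon path, -54.3 kcal/mol, is lower than that on the substituted carbon at nitrogen path, -52.3 kcal/mol.

One last question: what do the same two saddle points show with energies from the geometry calculation itself? There, the barrier in electronic energy above the separated molecules at B3LYP-D3(BJ)/def2-SVP in the gas phase on the substituted carbon at nitrogen path, 11.6 kcal/mol, and that on the substituted carbon at carbon path, 10.7 kcal/mol, are about the same.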